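`CO[C@H:4]1[C:1](=O)[CH:5]=[C:6]1[N+](=O)[O-]`

The reactant is a cyclobutenone, a ring of four carbon atoms. C4 bears a methoxy group and one hydrogen and is the one stereocentre of the molecule. One neighbour of C4 in the ring is C1, the carbonyl carbon; the other is C6, which bears the nitro group. C5 carries one hydrogen, lies between C1 and C6, and is joined to C6 by the one carbon-carbon double bond of the ring. The reaction as drawn is `CO[C@H:4]1[C:1](=O)[CH:5]=[C:6]1[N+](=O)[O-]>>CO/[CH:4]=[C:6](/[N+](=O)[O-])[CH:5]=[C:1]=O`. Nothing is added or removed, so reactant and product are isomers, and the step is the opening of a single molecule. The right-hand side has no ring: the same carbons form an open chain that runs from C4 through C6 and C5 to C1, and the oxygen stays on C1. C1-C4 breaks, and this is the one ring bond that is lost. Two electron pairs change place in this step, the pair between C1 and C4 and the pi pair between C5 and C6. C1-C5 rises to a double bond, so C1 ends doubly bonded to both C5 and its oxygen, the arrangement of a ketene. C6-C4 rises to a double bond, and C5-C6 drops to a single bond. The product is therefore a vinylketene, with the ketene unit attached to C6 through C5. Each substituent stays on its carbon: the methoxy group on C4, the nitro group on C6, and one hydrogen each on C4 and C5. C4 is no longer a stereocentre, since it now carries the methoxy group, the hydrogen and the double bond to C6. Each number in a solvent rests on single points at the gas-phase geometries, in electronic energy at B3LYP-D3(BJ)/def2-SVP, and is set against the gas phase; the barrier is counted from the minimum at the reactant end of the path; up to 0.5 kcal/mol counts as about the same. The calculation gives this ring opening a barrier of 26.2 kcal/mol in the gas phase. In the conductor-like model acetonitrile raises the barrier by 0.8 kcal/mol and toluene raises it by 0.5 kcal/mol: the second counts as about the same as in the gas phase. In SMD acetonitrile raises the barrier by 1.4 kcal/mol and toluene raises it by 1.0 kcal/mol. Between the conductor-like model and SMD the barrier differs most for acetonitrile: by 0.6 kcal/mol, SMD's being the higher. Charges are IAO charges. The labelled atoms are C1, C4, C5 and C6, the carbons of the ring as drawn, and at them C1-C4 breaks, C1-C5 and C6-C4 rise to double bonds, and C5-C6 drops to a single bond. At the transition state the labelled atoms bear about as much charge, signs aside, as at the reactant end of the path. Of every 100 steps computed alike whose labelled atoms bear about as much charge, signs aside, at the transition state, acetonitrile in the conductor-like model lowers the barrier in 51, leaves it about the same in 33 and raises it in 16: this step is one of the 16 with the higher barrier; in SMD acetonitrile raises this step's barrier.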